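`CCO[C:9](=[O:3])[N:2](C)[Si:1](C)(C)C`

Si1-O3 forms and Si1-N2 breaks in the reaction `CCO[C:9](=[O:3])[N:2](C)[Si:1](C)(C)C>>CCO/[C:9]([O:3][Si:1](C)(C)C)=[N:2]\C`. As drawn, from left to right, this step is a 1,3-shift of a silyl group from nitrogen to oxygen. The reactant is a carbamate. In it, C9 carries a double bond to O3, a single bond to N2 and a single bond to the oxygen of an ethoxy group. N2 has three neighbours: C9, the carbon of a methyl group and Si1. Si1 is the silicon of a trimethylsilyl group, bearing three methyl groups. N2 and O3 are both bonded to C9, and this carbon links the two ends of the shift. The product is an imidocarbonate. Its O3 has two neighbours, C9 and Si1, and its N2 has two, C9 and the methyl carbon. Si1 leaves N2 and passes to O3. N2-C9 rises to a double bond, and C9-O3 drops to a single bond. As drawn, the methyl group on N2 lies on the same side of this new double bond as the ethoxy oxygen, and opposite O3. Electronic energies in the gas phase are used throughout; a reaction energy is the difference between the reactant and the product, each at its lowest located minimum; only the level of the energy changes: the geometries are those of B3LYP-D3(BJ)/def2-SVP. This step's reaction energy reads 9.1 kcal/mol at M06-2X/def2-TZVP and 9.8 kcal/mol at ωB97M-V/def2-TZVP, a shift of +0.7 kcal/mol. Within the class, over 198 counted steps, the same change of level shifts the reaction energy by +0.9 kcal/mol in the median, by +0.5 kcal/mol to +1.4 kcal/mol in eight of ten; among those counted, this step lies inside that span. Given a further step of the class, add 0.9 kcal/mol to the value at M06-2X/def2-TZVP, and the result estimates its reaction energy at ωB97M-V/def2-TZVP, allowing 0.5 kcal/mol, that span's farthest reach from its median; it is the shift's spread that the margin measures: how near either level comes to the true value is another matter. Applied to this step, the rule turns 9.1 kcal/mol into 10.0 kcal/mol (plus 0.9 kcal/mol); at ωB97M-V/def2-TZVP the calculation gives 9.8 kcal/mol, a gap of 0.2 kcal/mol, inside the margin.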